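Question: which bonds break and which are made, by atom label, in `CC[C:3]1=[CH:1][CH2:5][C:9](=[O:8])[C@@H:4]1C>>CC/[C:3]([CH:1]=[CH2:5])=[CH:4]/C.[C-:9]#[O+:8]`?

As drawn, from left to right, this step is a cheletropic loss of carbon monoxide from a cyclic ketone to a diene.

Two bonds break: C5-C9 and C4-C9. Both are bonds of the carbonyl carbon C9 in `CC[C:3]1=[CH:1][CH2:5][C:9](=[O:8])[C@@H:4]1C`, a ketone with a five-membered ring that also holds a carbon-carbon double bond. Their loss opens the ring and releases C9 with O8 as `[C-:9]#[O+:8]`, drawn with a formal negative charge on C9 and a formal positive charge on O8. C9-O8 rises to a triple bond. The remaining carbon skeleton becomes the open-chain diene `[CH2:5]=[CH:1]/[C:3](=[CH:4]\C)CC`. In it, C1-C5 rises to a double bond, C3-C4 rises to a double bond, and C1-C3 drops to a single bond. The drawing places the ethyl group on C3. The methyl group sits on C4, which is a stereocentre in the ketone. C5 is the methylene end of the diene, and the drawn C3-C4 double bond has the methyl group cis to C1.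

Both reaction energies are differences between the separate, relaxed molecules of the two sides, product side less reactant side; everything here is at B3LYP-D3(BJ)/def2-SVP in the gas phase, the geometries and harmonic frequencies too; throughout this class one molecule becomes two.

This step's reaction energy is 30.7 kcal/mol in electronic energy and 26.6 kcal/mol with zero-point energy: a correction of -4.1 kcal/mol.

Zero-point energy is what vibrations hold even at absolute zero; one molecule ends as two, so some vibrations have turned into free motion, and the product side holds less zero-point energy.

Taking every class together, over 8,144 computed steps in which one molecule becomes two, none larger than 24 non-hydrogen atoms, the correction has a median of -3.8 kcal/mol, and four in five lie between -5.0 kcal/mol and -2.4 kcal/mol; for any such step of a class not counted here: take 3.8 kcal/mol off its electronic reaction energy; margin 1.4 kcal/mol.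

In this one class 454 steps are counted: median correction -4.1 kcal/mol, four fifths of them between -4.3 kcal/mol and -3.8 kcal/mol; the step told here stands inside that range.

Knowing the class sharpens the estimate: take 4.1 kcal/mol off the electronic reaction energy of a further step to reach the one with zero-point energy, margin 0.3 kcal/mol (how far that range reaches from its median); the two margins come from how far the corrections scatter; the error of the level itself is in neither.

On this step, by the count of molecules alone, 30.7 kcal/mol less 3.8 kcal/mol gives 26.9 kcal/mol, 0.3 kcal/mol from the computed 26.6 kcal/mol: inside the count's margin of 1.4 kcal/mol.

With the class's median, 30.7 kcal/mol less 4.1 kcal/mol, the estimate for this step, 26.6 kcal/mol, meets the computed value to the tenth; the nearer estimate is the class's.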